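`CC(=O)c1ccc([C:2]#[CH:1])cc1.C[S:3][OH:8]`

Start at the reacting atoms. In the alkyne, C1 is the terminal carbon and carries one hydrogen, while C2 carries an aromatic ring with an acetyl group in the para position. In the small partner, S3 carries a methyl group and O8, and O8 carries H8. The step as drawn is `CC(=O)c1ccc([C:2]#[CH:1])cc1.C[S:3][OH:8]>>CC(=O)c1ccc([C:2](=[CH2:1])[S@@:3](C)=[O:8])cc1`. As drawn, from left to right, this step is a syn addition of a sulfenic acid to an alkyne over five centres, giving the vinyl sulfoxide.

The left side holds two molecules: the aryl alkyne `[CH:1]#[C:2]c1ccc(C(C)=O)cc1` and the sulfenic acid `C[S:3][OH:8]`. The right side holds one molecule, the vinyl sulfoxide `[CH2:1]=[C:2](c1ccc(C(C)=O)cc1)[S@@:3](C)=[O:8]`, which contains every atom of both partners. Two bonds are new on the product side, C1-H8 and C2-S3, and one is gone, O8-H8. H8 passes from O8 to C1, which makes C1 a methylene end with two hydrogens. The C1-C2 link is drawn as a triple bond in the alkyne and as a double bond in the product. C2 now bears the aromatic ring, S3 and its double bond to C1. S3 bears the methyl group, C2 and O8, and the sulfur-oxygen link is drawn single in the acid and double in the sulfoxide. The product is drawn with one defined configuration at S3.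

Reaction energies are differences between the separate, relaxed molecules of the two sides; one set of geometries, optimised at B3LYP-D3(BJ)/def2-SVP, serves both levels; all energies are electronic energies in the gas phase. At B3LYP-D3(BJ)/def2-SVP this step's reaction energy is -26.8 kcal/mol; at B3LYP-D3(BJ)/def2-TZVP it is -32.7 kcal/mol: a shift of -5.9 kcal/mol. For this class (289 counted steps), the median shift is -5.9 kcal/mol, with eight of ten between -6.6 kcal/mol and -4.5 kcal/mol; among those counted, this step lies inside that span. As to a further step of the class, the class's rule gives its reaction energy at B3LYP-D3(BJ)/def2-TZVP as the one at B3LYP-D3(BJ)/def2-SVP less 5.9 kcal/mol; the margin is 1.4 kcal/mol, as far as that span reaches from the median; the margin tells how well the one level can stand in for the other in this class, not how accurate either is. Worked on this step, -26.8 kcal/mol less 5.9 kcal/mol makes -32.7 kcal/mol: the value at B3LYP-D3(BJ)/def2-TZVP, to the tenth.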